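The first look at the structures goes to the ring that must close: `Fc1ccc([N:4]=[N+:7]=[N-:1])cc1.C[C:6](C(=O)C(F)(F)F)=[CH2:3]>>C[C@:6]1(C(=O)C(F)(F)F)[N:1]=[N:7][N:4](c2ccc(F)cc2)[CH2:3]1` joins an azide and a carbon-carbon double bond into a five-membered ring. As drawn, from left to right, this step is a 1,3-dipolar cycloaddition of an azide to an alkene. Partner A is `[N-:1]=[N+:7]=[N:4]c1ccc(F)cc1`, which bears N1, N4 and N7, and partner B is `[CH2:3]=[C:6](C)C(=O)C(F)(F)F`, which bears C3 and C6. In the azide, N4 carries the fluorophenyl ring, N7 is the central nitrogen and N1 is the terminal one. In the alkene, C3 is the methylene end, while C6 carries the methyl group and the trifluoroacetyl group. The new bonds are N4-C3 and N1-C6. N4-N7 drops to a single bond, and C3-C6 drops to a single bond.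

The forecaster reasoned that the trifluoroacetyl group would pull density out of the alkene through the carbonyl. The trifluoromethyl group should strengthen that pull. The empty orbital of the alkene should then lie low, and donation from the azide into that orbital should control the reaction. The forecaster judged N4 to be the more nucleophilic end of the azide. N4 should therefore reach for C3, which the forecaster judged electrophilic and open to attack. N1 would have to bond to C6, and the forecaster thought that carbon less electrophilic and more encumbered by its two substituents. N1-C6 should therefore remain the longer of the two forming bonds at the transition state, with a clear difference between them. The forecaster argued that so activated an alkene should ease the barrier for an azide. The quaternary centre forming at C6 should work against that ease, and the s-trans arrangement should do the same through a less favourable contact between the carbonyl and the azide. The forecaster reasoned that pi bonds becoming single bonds should make the step strongly exothermic. With the forming bonds still long and the azide only moderately bent, the transition state was expected to sit early on the path.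

The path runs in one stage. The optimised structure at the saddle point has N4-C3 measuring 2.01 Å at the transition state; the forecast of 2.08 Å for N4-C3 was 0.07 Å too long, which counts as a hit. On the other side of the closing ring stands N1-C6 measuring 2.25 Å; the forecast of 2.32 Å for N1-C6 was 0.07 Å too long, which counts as a hit. The finished ring provides the scale for these distances, with N4-C3 measuring 1.46 Å at the product end of the path and N1-C6 measuring 1.51 Å.

Distances alone leave open how much bonding exists at the saddle point. Bond orders are Wiberg bond orders in the IAO basis and charges are IAO charges, at B3LYP-D3(BJ)/def2-SVP. The two new connections carry a bond order of 0.42 for N4-C3 at the transition state and a bond order of 0.29 for N1-C6. The bonds of the starting molecules appear with a bond order of 1.37 for N4-N7, a bond order of 1.43 for C3-C6 and a bond order of 2.14 for N1-N7. N4-C3 has covered 43% of the way to its product bond order, and N1-C6 has covered 31% of the way to its product bond order. The two forming bonds have made 37% of their change in bond order on average. The blind forecast that the transition state would be early holds: the transition state is early.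

The electrons can be followed across the gap between the two molecules. Between the partners, partner A has given up 0.04 e of charge at the transition state, and partner B has taken up 0.04 e of charge at the transition state. On the azide, the calculation places -0.25 e on N4 at the reactant end of the path and -0.15 e on N4 at the transition state.

The energies of the step remain. The setting, unless another is named: electronic energy, ωB97X-D/def2-TZVP//B3LYP-D3(BJ)/def2-SVP, the gas phase, with a barrier measured from the separated molecules. The frontier orbitals of the two separate partners offer two possible pairings. The gap from the HOMO of partner B to the LUMO of partner A at B3LYP-D3(BJ)/def2-SVP, 6.7 eV, is larger than the gap from the HOMO of partner A to the LUMO of partner B at B3LYP-D3(BJ)/def2-SVP, 3.9 eV. Bending both molecules into their saddle-point shapes has a price. The electronic distortion energy of partner A at B3LYP-D3(BJ)/def2-SVP in the gas phase, 20.8 kcal/mol, is larger than that of partner B, 7.9 kcal/mol. Against these costs stands an electronic interaction energy of -19.1 kcal/mol between the two distorted partners at the transition state at B3LYP-D3(BJ)/def2-SVP in the gas phase. The step as a whole comes with a reaction energy of -23.4 kcal/mol in electronic energy between the separate, relaxed molecules of the two sides at ωB97X-D/def2-TZVP//B3LYP-D3(BJ)/def2-SVP in the gas phase.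

The last question is how high the saddle point stands. One figure for the climb is a barrier that comes to 9.7 kcal/mol in electronic energy above the separated molecules at B3LYP-D3(BJ)/def2-SVP in the gas phase. The second is a barrier that comes to 18.5 kcal/mol in electronic energy above the separated molecules at ωB97X-D/def2-TZVP//B3LYP-D3(BJ)/def2-SVP in the gas phase; the blind forecast of 16.0 kcal/mol for the barrier in electronic energy above the separated molecules at ωB97X-D/def2-TZVP//B3LYP-D3(BJ)/def2-SVP in the gas phase was 2.5 kcal/mol too low.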